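How much of this reaction can someone work out from the drawing alone, before any calculation exists?

Good question, and this case lets us follow it through. Start with what the forecaster could see: the structures, the bonds that change, the level and the medium. What it could not see was any number from the calculation. Here is the step as drawn: `CC[N+:5](=[CH2:4])[O-:8].C[C:3]#[C:7]C1CCC1>>CC[N:5]1[CH2:4][C:3](C)=[C:7](C2CCC2)[O:8]1`. As drawn, from left to right, this step is a 1,3-dipolar cycloaddition of a nitrone to an alkyne. Partner A is `[CH2:4]=[N+:5]([O-:8])CC`, which bears C4, N5 and O8, and partner B is `C[C:3]#[C:7]C1CCC1`, which bears C3 and C7.

Now read the drawing with me. In partner A, N5 carries an ethyl group and the positive formal charge, O8 carries the negative one, and C4 is a methylene end joined to N5 by a double bond. In partner B, a triple bond joins C3 to C7, C3 carries a methyl group, and C7 carries a cyclobutyl group. Two bonds form, C4-C3 and O8-C7. C4-N5 drops to a single bond, and C3-C7 drops to a double bond. The product `CCN1CC(C)=C(C2CCC2)O1` holds a five-membered ring.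

Next comes the forecaster's reasoning, and the barrier was its first concern. The forecaster reasoned that two alkyl groups would polarize the alkyne only weakly. It expected that neither frontier interaction would dominate strongly. The forecaster thought that the barrier would mostly reflect the cost of bending the linear alkyne and the nitrone. It concluded with a single figure above the complex of the two partners.

The lengths were its second concern. The forecaster expected C4-C3 to be the shorter forming bond at the transition state. It reasoned that O8-C7 would trail because the oxygen had to approach the carbon bearing the cyclobutyl group, while the methyl group on C3 would add little impediment.

Last came the look of the transition state. The forecaster judged that both forming bonds would still be quite long and that the triple bond would be only partly bent. It concluded that the transition state would be central.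

Now let us turn to the calculation, taking the geometry before the energy. The optimised saddle point has C4-C3 measuring 2.15 Å at the transition state. The forecast of 2.22 Å for C4-C3 proved 0.07 Å too long, which counts as a hit. On the oxygen side of the ring, the computed structure has O8-C7 measuring 2.19 Å. The forecast of 2.40 Å for O8-C7 proved 0.21 Å too long. For scale, the ring of the product has C4-C3 measuring 1.51 Å at the product end of the path and O8-C7 measuring 1.38 Å.

Lengths tell only part of the story, and bond orders give a second view. The bond orders are of Wiberg's kind, in the IAO basis and the charges are IAO charges, at B3LYP-D3(BJ)/def2-SVP. The new bonds carry C4-C3 with a bond order of 0.36 at the transition state and O8-C7 with a bond order of 0.28. Alongside them, the calculation has C4-N5 with a bond order of 1.39, C3-C7 with a bond order of 2.41 and N5-O8 with a bond order of 1.23.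

How far have the new bonds come? C4-C3 has covered 36% of the way to its product bond order, and O8-C7 has covered 27% of the way to its product bond order. The two forming bonds have made 31% of their change in bond order on average, with a synchronicity of 0.86 at the transition state. The blind forecast that the transition state would be central does not hold: this is an early transition state. Along the path the bonds change in one stage.

What about the charges? The two ends of partner A begin with C4 with a charge of -0.26 e at the reactant end of the path and O8 with a charge of -0.52 e. At the saddle point the same two atoms appear as C4 with a charge of -0.19 e at the transition state and O8 with a charge of -0.46 e. The two partners carry a net charge of 0.00 e on partner A at the transition state and a net charge of 0.00 e on partner B at the transition state.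

That leaves the energy, and one convention covers it. What follows is electronic energy at ωB97M-V/def2-TZVP on geometries from B3LYP-D3(BJ)/def2-SVP in the gas phase, with each barrier counted from the complex of the two partners, wherever nothing else is named. Bending each partner comes first. The electronic distortion energy of partner A at B3LYP-D3(BJ)/def2-SVP in the gas phase, 13.3 kcal/mol, is larger than that of partner B, 11.0 kcal/mol. Against that cost stands an electronic interaction energy of -15.4 kcal/mol between the two distorted partners at the transition state at B3LYP-D3(BJ)/def2-SVP in the gas phase. Across the whole step, the calculation has a reaction energy of -43.4 kcal/mol between the minima at the two ends of the path, in electronic energy at ωB97M-V/def2-TZVP//B3LYP-D3(BJ)/def2-SVP in the gas phase.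

How high, then, is the barrier itself? Level after level on the same structures (the saddle point and the minima on both sides, from B3LYP-D3(BJ)/def2-SVP), the barrier in electronic energy above the complex of the two partners in the gas phase reads 16.3 kcal/mol at B3LYP-D3(BJ)/def2-SVP, 15.5 kcal/mol at B3LYP-D3(BJ)/6-31G(d), 20.6 kcal/mol at ωB97X-D/6-311+G(d,p), 21.5 kcal/mol at ωB97X-D/def2-TZVP and 19.4 kcal/mol at ωB97M-V/def2-TZVP. The blind forecast of 17.0 kcal/mol for the barrier in electronic energy above the complex of the two partners at ωB97M-V/def2-TZVP//B3LYP-D3(BJ)/def2-SVP in the gas phase proved 2.4 kcal/mol too low.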